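`C/[N:2]=[C:8](C)/[C:7](O)=[CH:6]\O`

Notes to self on the ring closure. The atoms in which the bonds change are N2, C8, C7 and C6, and at the saddle point these reacting atoms form a ring of four. The starting material is `C/[N:2]=[C:8](C)/[C:7](O)=[CH:6]\O`, an open chain: the imine nitrogen N2, which carries a methyl group, is doubly bonded to C8; C8 carries a methyl group and is singly bonded to C7; C7 carries a hydroxyl group and is doubly bonded to C6, which has its own hydroxyl group and one hydrogen. The chain ends are N2 and C6.

In the product `C[N:2]1[C:8](C)=[C:7](O)[C@@H:6]1O` these ends are joined. C6-N2 forms. C8-N2 drops to a single bond, C7-C8 rises to a double bond, and C7-C6 drops to a single bond. One bond forms, none breaks, and the two double bonds of the chain are traded for one double bond inside the new cycle. C6 ends up as a stereocentre with four different neighbours: N2, C7, its hydroxyl oxygen and its hydrogen.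

Questions to keep open while reading on. How high is the climb to the saddle point? How does the number differ when the energy is evaluated again with another method on the structures already found? Is the closed form above or below the open chain?

Convention for everything below: the level is B3LYP-D3(BJ)/def2-SVP in the gas phase and the energies are given in electronic energy, unless something else is named; a barrier is counted from the minimum at the reactant end of the path. The saddle point and the minima on both sides were optimised there, and the other levels are single points on those structures.

Shift before absolute values. For the range-separated level in the set, set against B3LYP-D3(BJ)/def2-SVP, ωB97M-V/def2-TZVP//B3LYP-D3(BJ)/def2-SVP lowers the barrier, counted from the minimum at the reactant end of the path, by 3.0 kcal/mol, both in electronic energy in the gas phase.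

Now the barriers themselves, one level after another: keeping the structures of the saddle point and of the minima on both sides as B3LYP-D3(BJ)/def2-SVP gave them, the barrier in electronic energy above the minimum at the reactant end of the path in the gas phase is 59.9 kcal/mol at B3LYP-D3(BJ)/def2-SVP, 58.8 kcal/mol at M06-2X/def2-TZVP and 56.8 kcal/mol at ωB97M-V/def2-TZVP.

Reaction energies get their own paragraph, same order of levels. At the geometry's own level the closure comes with a reaction energy of 29.3 kcal/mol in electronic energy between the minima at the two ends of the path at B3LYP-D3(BJ)/def2-SVP in the gas phase. Next in the list stands a reaction energy of 22.4 kcal/mol in electronic energy between the minima at the two ends of the path at M06-2X/def2-TZVP//B3LYP-D3(BJ)/def2-SVP in the gas phase. The third entry is a reaction energy of 21.6 kcal/mol in electronic energy between the minima at the two ends of the path at ωB97M-V/def2-TZVP//B3LYP-D3(BJ)/def2-SVP in the gas phase.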